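The bonds to be made and broken can be read off `CCO[C:6](C)(C)[C:1](=O)[N:9]=[N+:7]=[N-:2]>>CCO[C:6](C)(C)[N:9]=[C:1]=O.[N:7]#[N:2]`. C6-N9 forms. C6-C1 breaks. N9-N7 breaks. As drawn, from left to right, this step is a Curtius rearrangement.

The left side holds one molecule, the acyl azide `CCO[C:6](C)(C)[C:1](=O)[N:9]=[N+:7]=[N-:2]`. Its carbonyl carbon, C1, carries the carbonyl oxygen, the carbon C6 and the azide chain, which starts at N9. In that chain N9 is drawn double-bonded to N7 and N7 double-bonded to N2, with a formal positive charge on N7 and a formal negative charge on N2. C6 bears two methyl groups and the oxygen of an ethoxy group, and C1 is its fourth neighbour. The right side holds two molecules. One is the isocyanate `CCO[C:6](C)(C)[N:9]=[C:1]=O`, in which C6 is bonded to N9 and C1 stands between N9 and the oxygen, with a double bond to each. C1-N9, a single bond in the azide, rises to a double bond. N9 has C1 and N7 as neighbours in the azide, and C1 and C6 in the isocyanate. The other molecule is dinitrogen, `[N:7]#[N:2]`, made of N7 and N2, and N7-N2 rises to a triple bond.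

One set of geometries, optimised at B3LYP-D3(BJ)/def2-SVP, serves both levels; all energies are electronic energies in the gas phase; a reaction energy is the difference between the separate, relaxed molecules of the two sides. This step's reaction energy is -53.2 kcal/mol at B3LYP/def2-SVP and -49.6 kcal/mol at B3LYP-D3(BJ)/def2-SVP: a shift of +3.6 kcal/mol. Among the 224 steps counted for this class, the median shift is +3.2 kcal/mol, with eight of ten between +2.4 kcal/mol and +3.8 kcal/mol; this step is among those counted and lies inside that span. Given a further step of the class, the class's rule gives its reaction energy at B3LYP-D3(BJ)/def2-SVP as the one at B3LYP/def2-SVP plus 3.2 kcal/mol; the margin is 0.8 kcal/mol, as far as that span reaches from the median; what the margin covers is the shift's spread among the counted steps, not the error of either level. Worked on this step, -53.2 kcal/mol plus 3.2 kcal/mol makes -50.0 kcal/mol; at B3LYP-D3(BJ)/def2-SVP the calculation gives -49.6 kcal/mol; the difference, 0.4 kcal/mol, is inside the margin. For steps of this kind the more reliable ωB97M-V/def2-TZVP puts the reaction energy about 9 kcal/mol lower than B3LYP-D3(BJ)/def2-SVP does, which would make it about -59 kcal/mol for this step.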